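Let us put the two partners on the board: the diene `CO[C:1]1=[CH:3][CH:6]=[CH:8]C1` and the aldehyde `COC(=O)C[CH:5]=[O:2]`. The methoxy group stands on C1, a terminus of the diene, and C3 is its partner in the double bond. The other terminus, C8, carries one hydrogen and is tied through a ring methylene back to C1, closing a five-membered ring. On the aldehyde, C5 carries one hydrogen and a methylene that leads to the methyl ester, and O2 is the carbonyl oxygen.

Two bonds form, and the ends of the carbonyl can meet the ends of the diene in two ways. In the ortho pairing C1-C5 and C8-O2 form; in the meta pairing C8-C5 and C1-O2 form. Each pairing comes as an endo and an exo path, with the same bonds and a different name. At each transition state the reacting atoms form a ring of six atoms. On all four paths C3-C6 rises to a double bond, and C1-C3, C6-C8 and C5-O2 drop to single bonds. We have four products to draw: the endo ortho path ends at `COC(=O)C[C@H]1O[C@H]2C=C[C@]1(OC)C2`, the endo meta path at `COC(=O)C[C@@H]1O[C@]2(OC)C=C[C@H]1C2`, the exo meta path at `COC(=O)C[C@@H]1O[C@@]2(OC)C=C[C@@H]1C2` and the exo ortho path at `COC(=O)C[C@@H]1O[C@H]2C=C[C@]1(OC)C2`.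

What would one expect from these structures alone? The forecaster reasoned that the methoxy group would make C8 the most electron-rich carbon of the diene. The forecaster expected C5 to be the electron-poor end of the carbonyl and O2 the nucleophilic end. The meta pairing should then be the best match. The ortho pairing would be mismatched, and that mismatch should raise its barrier. Within each pairing, the forecaster thought that the ester carbonyl of the side chain would interact favourably with the diene on the endo path. The forecaster expected that the two meta paths would lie lowest, endo first, and that the two ortho paths would come next, endo again ahead of exo.

What follows is electronic energy at ωB97M-V/def2-TZVP on geometries from B3LYP-D3(BJ)/def2-SVP in the gas phase, with each barrier counted from the separated molecules, wherever nothing else is named. The blind forecast that the barriers would rise in the order the endo meta path, the exo meta path, the endo ortho path and the exo ortho path holds as far as the calculation tells them apart: in rising order of the barrier in electronic energy above the separated molecules at ωB97M-V/def2-TZVP//B3LYP-D3(BJ)/def2-SVP in the gas phase: the endo meta path, 10.8 kcal/mol; the exo meta path, 13.3 kcal/mol; the exo ortho path, 20.8 kcal/mol, and the endo ortho path, 21.5 kcal/mol, about the same.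

With those barriers on the board, we walk each path to its saddle point. By bond order is meant the Wiberg bond order in the IAO basis, by charge the IAO charge, at B3LYP-D3(BJ)/def2-SVP. How far has each new bond come there?

C1-C5 has covered 54% of the way to its product bond order at the transition state of the endo ortho path, and C8-O2 has covered 41% of the way to its product bond order. The transition state of the endo ortho path is central.

We turn to the endo meta path, where C8-C5 has covered 57% of the way to its product bond order at the transition state of the endo meta path, and C1-O2 has covered 25% of the way to its product bond order. Reading that pair side by side, at the transition state of the endo meta path, C8-C5 is further along than C1-O2, and the transition state of the endo meta path is central.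

The exo meta path has its own pair: C8-C5 has covered 55% of the way to its product bond order at the transition state of the exo meta path, and C1-O2 has covered 22% of the way to its product bond order. At the transition state of the exo meta path, C1-O2 is less advanced than C8-C5, and the transition state of the exo meta path is early.

On the exo ortho path, C1-C5 has covered 53% of the way to its product bond order at the transition state of the exo ortho path, and C8-O2 has covered 42% of the way to its product bond order. The transition state of the exo ortho path is central.

Now we set the two meta paths side by side. The endo meta path is favoured over the exo meta path, of the paths computed, and the barrier in electronic energy above the separated molecules at ωB97M-V/def2-TZVP//B3LYP-D3(BJ)/def2-SVP in the gas phase of the exo meta path lies 2.5 kcal/mol above that of the endo meta path. From the endo meta path we look across to the ortho pairing: the barrier in electronic energy above the separated molecules at ωB97M-V/def2-TZVP//B3LYP-D3(BJ)/def2-SVP in the gas phase of the endo ortho path lies 10.7 kcal/mol above that of the endo meta path. In the calculation, the barrier in electronic energy above the separated molecules at ωB97M-V/def2-TZVP//B3LYP-D3(BJ)/def2-SVP in the gas phase of the exo ortho path lies 10.0 kcal/mol above that of the endo meta path.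

What do the diene termini carry at the transition state? The endo ortho path shows 0.19 e on C1 at the transition state of the endo ortho path and 0.00 e on C8. The endo meta path shows -0.16 e on C8 at the transition state of the endo meta path and 0.33 e on C1. The exo meta path shows -0.16 e on C8 at the transition state of the exo meta path and 0.32 e on C1. The exo ortho path shows 0.18 e on C1 at the transition state of the exo ortho path and 0.00 e on C8.

Now the carbonyl carbon. In rising order of the charge on C5 at the transition state: the exo ortho path, 0.12 e, and the endo ortho path, 0.13 e, about the same; the endo meta path, 0.17 e, and the exo meta path, 0.17 e, about the same. Does the charge on C5 go along with the barrier?

Among the four paths, in every pair that differs in both, the lower barrier in electronic energy above the separated molecules at ωB97M-V/def2-TZVP//B3LYP-D3(BJ)/def2-SVP in the gas phase goes with the more positive charge on C5 at the transition state; in one further pair the barrier differs though that charge does not.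

Now the carbonyl oxygen. In rising order of the charge on O2 at the transition state: the exo meta path, -0.55 e, and the endo meta path, -0.54 e, about the same; the endo ortho path, -0.46 e, and the exo ortho path, -0.46 e, about the same. Does the charge on O2 go along with the barrier?

Among the four paths, in every pair that differs in both, the lower barrier in electronic energy above the separated molecules at ωB97M-V/def2-TZVP//B3LYP-D3(BJ)/def2-SVP in the gas phase goes with the more negative charge on O2 at the transition state; in one further pair the barrier differs though that charge does not.

Now the reaction energies. In rising order of the reaction energy in electronic energy between the separate, relaxed molecules of the two sides at ωB97M-V/def2-TZVP//B3LYP-D3(BJ)/def2-SVP in the gas phase: the endo meta path, -16.7 kcal/mol; the exo meta path, -15.6 kcal/mol; the endo ortho path, -10.9 kcal/mol, and the exo ortho path, -10.4 kcal/mol, about the same. Does the reaction energy go along with the barrier here?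

Among the four paths, in every pair that differs in both, the lower barrier in electronic energy above the separated molecules at ωB97M-V/def2-TZVP//B3LYP-D3(BJ)/def2-SVP in the gas phase goes with the lower reaction energy between the separate, relaxed molecules of the two sides.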